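`N#C[C:5]1=[C:11](C#N)[C@:3]2(C(F)(F)F)[CH:10]=[CH:2][C@H:1]1[CH2:9][CH2:4]2`

The bonds at stake carry the labels C3-C4, C1-C9 and C9-C4, and you can read them off this drawing: `N#C[C:5]1=[C:11](C#N)[C@:3]2(C(F)(F)F)[CH:10]=[CH:2][C@H:1]1[CH2:9][CH2:4]2>>N#C[c:5]1[c:11](C#N)[c:3](C(F)(F)F)[cH:10][cH:2][cH:1]1.[CH2:9]=[CH2:4]`. The step drawn here, read from left to right, is a retro-Diels-Alder loss of an alkene from a bicyclooctadiene to an arene.

What do you have on the left? You have one bicyclic molecule, `N#C[C:5]1=[C:11](C#N)[C@:3]2(C(F)(F)F)[CH:10]=[CH:2][C@H:1]1[CH2:9][CH2:4]2`, whose bridgeheads C1 and C3 are joined by three two-carbon bridges: C9-C4, C2-C10 and C5-C11. The C5-C11 double bond has a cyano group on each of its carbons. And on the right? You have two molecules, the arene `N#Cc1cccc(C(F)(F)F)c1C#N` and ethene `C=C`.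

Now take the drawn changes one at a time. Which bonds are gone? C3-C4 breaks, and C1-C9 breaks. Each bridgehead gives up its link to the saturated bridge. What is new on the product side? You will find no bond between two atoms that were apart on the left. C9-C4 rises to a double bond, and that pair of carbons leaves as ethene. Then look at the ring that stays behind: C3-C11, C3-C10, C5-C1 and C1-C2, all single on the left, gain double-bond character in the arene.

What sits at the reacting atoms? C3 carries the trifluoromethyl group and C1 carries a hydrogen, while C4 and C9 are methylene carbons on the left.

The two reaction energies told here are taken between the separate, relaxed molecules of the two sides, as the product side's energy less the reactant side's; geometries, harmonic frequencies and energies are all computed at B3LYP-D3(BJ)/def2-SVP in the gas phase; the class is one in which one molecule becomes two. This step's reaction energy: 6.1 kcal/mol in electronic energy, 1.6 kcal/mol with zero-point energy; the correction is -4.5 kcal/mol. Every vibration keeps some energy even at absolute zero, its zero-point energy; two molecules made from one have fewer vibrations together than the one had. Over 8,144 computed steps of every class in which one molecule becomes two (up to 24 non-hydrogen atoms), the correction has a median of -3.8 kcal/mol, and four in five lie between -5.0 kcal/mol and -2.4 kcal/mol; without a class to go by, the estimate is the electronic reaction energy less 3.8 kcal/mol, give or take 1.4 kcal/mol. -4.4 kcal/mol is the median correction of 149 counted steps of this one class; four in five of them lie from -4.9 kcal/mol to -3.6 kcal/mol; the step told here stands inside that range. Knowing the class sharpens the estimate: take 4.4 kcal/mol off the electronic reaction energy of a further step to reach the one with zero-point energy, margin 0.8 kcal/mol, that range's farthest reach from its median; neither margin says how accurate a reaction energy is at this level: each measures the spread of the correction. For this step the count of molecules alone leads to 2.3 kcal/mol, the calculation to 1.6 kcal/mol: a gap of 0.7 kcal/mol, inside the count's margin of 1.4 kcal/mol. With the class known, 6.1 kcal/mol less 4.4 kcal/mol comes to 1.7 kcal/mol, which leaves 0.1 kcal/mol to the computed 1.6 kcal/mol, inside the class's margin of 0.8 kcal/mol; of the two the class's rule lands nearer.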